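In `C/C(N)=[N+:8](/[O-:2])[CH3:5]>>C/C(N)=[N:8]/[O:2][CH3:5]`, C5-O2 forms and C5-N8 breaks. A carbon-oxygen bond forms and a carbon-nitrogen bond breaks: this step and the other members of its class, steps that start from one molecule, taken from a public data set and computed anew, share this pattern of bonds. Membership goes by the changing bonds and by which of them share an atom, not by what else the molecule bears; the largest member has 10 non-hydrogen atoms. The reactant is an acyclic molecule of six non-hydrogen atoms. Its central carbon carries a methyl group and an amino group and is joined by a double bond to N8. N8 bears a formal positive charge and has three neighbours: the central carbon, the oxygen O2 and the methyl carbon C5. O2 bears a formal negative charge and is bonded to N8 alone. C5 carries three hydrogens, and N8 is its only non-hydrogen neighbour. Across the double bond, as drawn, O2 stands opposite the methyl group on the central carbon and on the same side as the amino group, while C5 stands on the same side as that methyl group. N8 and O2 are directly bonded, which places C5 one bond from N8 and two bonds from O2 in the reactant. In the product, O2 bears C5 and N8 and has no formal charge, and N8, also without formal charge, has two neighbours: the central carbon and O2. Barriers from the minimum at the reactant end of the path, in electronic energy, in the gas phase, on geometries optimised at B3LYP-D3(BJ)/def2-SVP. This step's barrier is 68.3 kcal/mol at B3LYP/def2-SVP and 68.9 kcal/mol at B3LYP-D3(BJ)/def2-SVP: it moves by +0.6 kcal/mol. For that change the class's median is +0.8 kcal/mol over 145 steps computed alike; eight of ten lie between +0.2 kcal/mol and +1.2 kcal/mol; this step lies inside that span. The barrier at B3LYP/def2-SVP with the class's median added came within 0.6 kcal/mol of the barrier at B3LYP-D3(BJ)/def2-SVP in eight of ten or more of these steps: allow for as much on a next step of the class. On this step itself the barrier at B3LYP/def2-SVP lies 0.6 kcal/mol from the one at B3LYP-D3(BJ)/def2-SVP; the median added brings it to 69.1 kcal/mol, 0.2 kcal/mol away: within the allowance. The 145 steps counted include this step.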